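`C[CH:5]([C:3](O)=[O:6])[NH:9]N.[OH2:8]`

Six atoms make up the ring in which the bonds change at the saddle point: C3, O6, H8, O8, C5 and N9. The starting materials are the hydrazino acid `C[CH:5]([C:3](O)=[O:6])[NH:9]N` and one molecule of water, `[OH2:8]`. In the acid, C5 carries a methyl group, the acid carbon C3 and the nitrogen N9, which holds a second nitrogen. The product is `C[CH:5]([OH:8])[C:3](O)([OH:6])[NH:9]N`.

Reading the two sides against each other gives the list of changes. C5-N9 breaks and C3-N9 forms, so the hydrazine group shifts from C5 to its neighbour C3. The water splits: O8-H8 breaks, C5-O8 forms as the new bond at the carbon that the nitrogen leaves, and O6-H8 forms at the carbonyl oxygen. C3-O6 drops to a single bond. C3 ends up with two hydroxyl groups and the hydrazine group.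

The saddle point and the minima on both sides were optimised at B3LYP-D3(BJ)/def2-SVP, and the other two levels are single points on those geometries. How high is the barrier for this step, and how does the number differ with the level named beside it? One convention applies here: unless something else is named, an energy here is an electronic energy at B3LYP-D3(BJ)/def2-SVP in the gas phase, and a barrier is counted from the separated molecules.

The shifts come before the barriers. For one of the two other levels, set against B3LYP-D3(BJ)/def2-SVP, M06-2X/def2-TZVP//B3LYP-D3(BJ)/def2-SVP raises the barrier, counted from the separated molecules, by 9.0 kcal/mol, both in electronic energy in the gas phase. For the remaining level, set against B3LYP-D3(BJ)/def2-SVP, ωB97M-V/def2-TZVP//B3LYP-D3(BJ)/def2-SVP raises the barrier, counted from the separated molecules, by 7.2 kcal/mol, both in electronic energy in the gas phase.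

As for the heights themselves, the barrier in electronic energy above the separated molecules in the gas phase, always with the saddle point and the minima on both sides as optimised at B3LYP-D3(BJ)/def2-SVP, comes to 45.9 kcal/mol at B3LYP-D3(BJ)/def2-SVP, 54.9 kcal/mol at M06-2X/def2-TZVP and 53.0 kcal/mol at ωB97M-V/def2-TZVP.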